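Question: the reaction `C[C:2](=O)[C@@:4]1(C)[CH:9]=[CH:5][C:1](Cl)=[CH:8]1>>C[C:2](=O)[C@@H:9]1[C:4](C)=[CH:8][C:1](Cl)=[CH:5]1` makes the bond C2-C9 and breaks the bond C2-C4; which further bonds change, and how high is the barrier?

As drawn, from left to right, this step is a [1,5]-sigmatropic shift of an acyl group around a cyclopentadiene ring.

The reactant is a cyclopentadiene: a five-membered carbon ring made up of C4, C9, C5, C1 and C8. C4 is the ring atom with four single bonds, two of them in the ring, to C9 and C8, and two outside it, to a methyl group and to the acetyl group, whose carbonyl carbon is C2. The ring double bonds are C9-C5 and C1-C8, and the single bond C5-C1 joins them. C9, C5 and C8 each bear one hydrogen, and C1 bears the chlorine atom. C1 is joined to C5 and C8 and has no direct bond to C4 or C9. C9 is a direct ring neighbour of C4, so the carbon that receives the acetyl group lies next to the carbon that gives it up.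

C2 keeps its oxygen and its methyl group: C2-C4 breaks and C2-C9 forms. The ring bond between C4 and C9 stays single. C4-C8 rises to a double bond and C5-C1 rises to a double bond. C9-C5 drops to a single bond and C1-C8 drops to a single bond. The chlorine atom stays on C1 and the methyl group stays on C4. What is new in the product is C9 as the ring carbon with four single bonds: it bears the acetyl group and a hydrogen, and C4 now bears the methyl group alone.

Both barriers count from the reactant at its lowest located minimum, at B3LYP-D3(BJ)/def2-SVP in the gas phase, with geometries and harmonic frequencies of that level; in this class one molecule passes through the saddle point. Vibrations keep half a quantum each even at absolute zero: the zero-point energy; its change on the way to the saddle point goes into the barrier. This reaction's barrier: 26.3 kcal/mol in electronic energy, 25.0 kcal/mol with zero-point energy; the correction is -1.3 kcal/mol. In the 145 reactions counted for this class the median correction is -1.0 kcal/mol, four in five from -1.5 kcal/mol to -0.8 kcal/mol. For a further reaction of the class: its electronic barrier less 1.0 kcal/mol, margin 0.5 kcal/mol: enough in at least four of five counted reactions. 26.3 kcal/mol less 1.0 kcal/mol leaves 25.3 kcal/mol; computed: 25.0 kcal/mol; the gap, 0.3 kcal/mol, lies inside the margin.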